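The forecaster thought of a four-centre exchange on seeing `C=[N:2][O:1]C.N/[CH:7]=[N:8]/O>>C=[N:2][N:8](O)[CH:7](N)[O:1]C`.

How costly should such an exchange be? The forecaster reasoned that exchanges of this kind are intrinsically costly. It thought that the weak nitrogen-oxygen bond would help somewhat, since stretching that bond should be cheap.

Where on the path should the saddle point sit? The forecaster judged the step to be roughly a wash in energy, with a weak nitrogen-oxygen bond and a carbon-nitrogen pi bond traded for a carbon-oxygen bond and a nitrogen-nitrogen bond. The saddle point should then be central.

What should the changing bonds look like there? N2-N8 would still be well beyond its final length, and O1-N2 should be stretched past its normal single-bond value.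

Which atoms belong to which molecule? Partner A is `C=[N:2][O:1]C`, which bears O1 and N2, and partner B is `N/[CH:7]=[N:8]/O`, which bears C7 and N8. In partner A, N2 carries a methylene end through a double bond, and O1 carries a methyl group. In partner B, C7 carries an amino group, and N8 carries a hydroxyl group. The drawn product settles the bonds: N2-N8 and O1-C7 form, O1-N2 breaks, and C7-N8 drops to a single bond. The atoms N2, O1, C7 and N8 make up a ring of four atoms at the transition state.

How high is the saddle point? Barriers are counted from the separated molecules; unless something else is named they are given in electronic energy, in the gas phase, at B3LYP-D3(BJ)/def2-SVP. The calculation arrives at a barrier of 72.9 kcal/mol in electronic energy above the separated molecules at M06-2X/def2-TZVP//B3LYP-D3(BJ)/def2-SVP in the gas phase. Next to it stands a barrier of 69.1 kcal/mol in electronic energy above the separated molecules at ωB97M-V/def2-TZVP//B3LYP-D3(BJ)/def2-SVP in the gas phase. The figure for the convention above is a barrier of 56.1 kcal/mol in electronic energy above the separated molecules at B3LYP-D3(BJ)/def2-SVP in the gas phase. The blind forecast of 40.0 kcal/mol for the barrier in electronic energy above the separated molecules at B3LYP-D3(BJ)/def2-SVP in the gas phase came out 16.1 kcal/mol too low.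

Where does that energy go? The 56.3 kcal/mol of electronic energy to distort partner A, the 7.1 kcal/mol of electronic energy to distort partner B and the electronic interaction energy of -7.3 kcal/mol between them add up to the barrier of 56.1 kcal/mol in electronic energy above the separated molecules at B3LYP-D3(BJ)/def2-SVP in the gas phase.

Which pair of frontier orbitals lies closer? The gap from the HOMO of partner A to the LUMO of partner B at B3LYP-D3(BJ)/def2-SVP, 7.8 eV, is larger than the gap from the HOMO of partner B to the LUMO of partner A at B3LYP-D3(BJ)/def2-SVP, 5.4 eV.

What do the bonds measure at the saddle point? The new nitrogen-nitrogen bond has its end point in N2-N8 measuring 1.34 Å at the product end of the path. The optimised saddle point has N2-N8 measuring 2.17 Å at the transition state. The forecast of 1.85 Å for N2-N8 came out 0.32 Å too short.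

The breaking bond sets out from O1-N2 measuring 1.39 Å at the reactant end of the path, and the saddle point has O1-N2 measuring 2.02 Å at the transition state. The forecast of 1.80 Å for O1-N2 came out 0.22 Å too short.

The new carbon-oxygen bond appears at the saddle point as O1-C7 measuring 1.98 Å, with O1-C7 measuring 1.42 Å at the product end of the path as its end point.

How does the charge on the oxygen stand? One definition comes in here: by bond order is meant the Wiberg bond order in the IAO basis, by charge the IAO charge. The calculation places -0.28 e on O1 at the reactant end of the path and -0.45 e on O1 at the transition state.

How far has each bond come? The computed saddle point has N2-N8 with a bond order of 0.35, O1-C7 with a bond order of 0.32 and O1-N2 with a bond order of 0.43. The old double bond of partner B appears as C7-N8 with a bond order of 1.34. At the transition state, N2-N8 is less advanced than O1-N2, and O1-C7 and N2-N8 are about equally far along at the transition state. The three forming and breaking bonds have made 40% of their change in bond order on average at the transition state. The path has a single stage, with a synchronicity of 0.78 at the transition state.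

So where on the path does the saddle point lie? The blind forecast that the transition state would be central holds: the saddle point is central.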